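`C[C:5](C)=[O+:7][O-:4].C[OH:2]>>C[C:5](C)([O:7][OH:4])[O:2]C`

`N#CCC[C:5](CCC#N)=[O+:7][O-:4].C[OH:2]>>C[O:2][C:5](CCC#N)(CCC#N)[O:7][OH:4]`

The pair shown is made of two reactions of a single class: from left to right as drawn, an addition of the O-H bond of a single water or alcohol molecule across a carbonyl oxide, computed in the gas phase each time.

Both the hydrogen member and the cyanomethyl member have methanol on the left-hand side, its oxygen O2 carrying H2, and beside it a carbonyl oxide in which C5 is doubly bonded to O7, with O7 positively charged and joined to the negatively charged O4. On the right-hand side of each stands one uncharged molecule. Its C5 carries the methoxy oxygen O2 and a chain that runs through O7 and O4 to end in H2. Two bonds are new there: C5-O2 forms, and O4-H2 forms. O2-H2 breaks, and C5-O7 drops to a single bond. The two members differ at the carbons attached to C5. In the hydrogen member these are the carbons of two methyl groups; in the cyanomethyl member, each of those carbons bears a cyanomethyl group where the hydrogen member has one hydrogen. Each cyanomethyl group stands one carbon away from C5, on the left-hand side and on the right-hand side alike.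

Which member has the lower, that is the more negative, reaction energy is said only for differences above 1.0 kcal/mol; one definition serves both members: right-hand side less left-hand side, taken between the separate, relaxed molecules of the two sides; the reaction energies compared are electronic ones, for the gas phase; at neither level is a structure relaxed again: reactants and products stand as optimised at B3LYP-D3(BJ)/def2-SVP.

At B3LYP-D3(BJ)/def2-SVP, -43.7 kcal/mol is computed as the reaction energy of the hydrogen member, -44.8 kcal/mol as that of the cyanomethyl member; the difference comes to 1.1 kcal/mol, and the lower value belongs to the cyanomethyl member.

The hydrogen member's reaction energy at ωB97M-V/def2-TZVP amounts to -43.8 kcal/mol, the cyanomethyl member's to -44.4 kcal/mol, 0.6 kcal/mol from each other: no lower member is named.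

Run the cyanomethyl member's reaction forwards and the hydrogen member's backwards, on paper: the energy of that exchange is the cyanomethyl member's reaction energy less the hydrogen member's.

Putting ωB97M-V/def2-TZVP in place of B3LYP-D3(BJ)/def2-SVP shifts the hydrogen member's reaction energy by -0.1 kcal/mol and the cyanomethyl member's by +0.4 kcal/mol; that takes the difference from -1.1 kcal/mol to -0.6 kcal/mol: a change of 0.5 kcal/mol.

In this class, where 132 pairs of 95 reactions are counted, a reaction energy shifts by 1.4 kcal/mol in the median, a difference by 1.2 kcal/mol (sizes only); eight in ten differences change by 1.9 kcal/mol at most; for the 87 pairs that can be ranked at B3LYP-D3(BJ)/def2-SVP, the ranking at ωB97M-V/def2-TZVP is the same in 73, reversed in 1 and too close to call in 13; this pair is part of that count.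

In the case of one more pair from this class, estimate the difference at ωB97M-V/def2-TZVP by the one at B3LYP-D3(BJ)/def2-SVP; eight times out of ten the two lie within 1.9 kcal/mol; in 73 of the 87 ranked pairs the lower member stays the same; the 1.2 kcal/mol of a difference compares with 1.4 kcal/mol for a reaction energy on its own: larger, though not double; the counts compare one setting with the other and give no verdict on either level.

In this pair the difference changes by 0.5 kcal/mol, within the rule's 1.9 kcal/mol; and a ranking is possible at B3LYP-D3(BJ)/def2-SVP (the cyanomethyl member lower) but not at ωB97M-V/def2-TZVP.

How often such an estimate holds was counted on some computed cases of the class; for further cases it may hold less often.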